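Which of the two shapes, chair or boat, gives this ether the lower barrier in its rearrangement, and how high is each?

Good question, and we can begin with nothing but the drawing. The starting molecule is `CCC/[CH:3]=[CH:6]\[O:5][CH2:1][CH:7]=[CH2:2]`. Read along its labels. C3 carries the propyl group and is double-bonded to C6. C6 is bonded to the ether oxygen O5, and across that double bond the propyl group and O5 stand cis. On the other side of O5 sits C1, a methylene group, then C7, then the methylene end C2, which is double-bonded to C7 and carries no substituent. So the one substituent on the reacting atoms is the propyl group on C3.

The labelled reaction is `CCC/[CH:3]=[CH:6]\[O:5][CH2:1][CH:7]=[CH2:2]>>CCC[C@H:3]([CH2:2][CH:7]=[CH2:1])[CH:6]=[O:5]`. C3-C2 forms and O5-C1 breaks. C6-O5 rises to a double bond and C1-C7 rises to a double bond, while C3-C6 drops to a single bond and C7-C2 drops to a single bond. One bond forms and one bond breaks, and C3 ends up carrying the propyl group, the aldehyde group and the allyl chain.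

Both paths change exactly these bonds, through a ring of six reacting atoms at the transition state. The fork lies in the name of the shape: chair on one path, boat on the other. The chair path ends at `[CH2:1]=[CH:7][CH2:2][C@H:3]([CH:6]=[O:5])CCC` and the boat path at `[CH2:1]=[CH:7][CH2:2][C@@H:3]([CH:6]=[O:5])CCC`, two drawings that differ only in the sense of the stereocentre at C3. These are mirror images, and the hand drawn is arbitrary, since each path gives both equally from this achiral ether.

Before any number, what might one say from the structures? The forecaster reasoned that the six atoms would stagger in a chair and that a boat would force eclipsing. The forecaster thought that the propyl group would sit pseudoequatorially in the chair (a mistake, since standing cis to O5 makes it pseudoaxial there), and that in the boat it would eclipse the allyl unit or press on the oxygen lone pairs. The forecaster judged that nothing on C2 would work against the chair and that no ring would force the boat. The forecaster expected that the chair path would have the lower barrier by a clear gap, and that the propyl group would add a little to that gap.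

What follows is electronic energy at ωB97M-V/def2-TZVP on geometries from B3LYP-D3(BJ)/def2-SVP in the gas phase wherever nothing else is named, with each barrier counted from the reactant at its lowest located minimum. On the order of the two paths, the blind forecast that the chair path would have the lower barrier holds: the barrier in electronic energy above the reactant at its lowest located minimum at ωB97M-V/def2-TZVP//B3LYP-D3(BJ)/def2-SVP in the gas phase on the boat path, 36.5 kcal/mol, is higher than that on the chair path, 31.2 kcal/mol. The blind forecast of 5.0 kcal/mol for the gap by which the chair path would lie below the other, both barriers taken in electronic energy above the reactant at its lowest located minimum at ωB97M-V/def2-TZVP//B3LYP-D3(BJ)/def2-SVP in the gas phase, came out 0.3 kcal/mol too small, which counts as a hit.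

Placed directly side by side, the barrier in electronic energy above the reactant at its lowest located minimum at ωB97M-V/def2-TZVP//B3LYP-D3(BJ)/def2-SVP in the gas phase of the boat path lies 5.3 kcal/mol above that of the chair path. The chair path is favoured over the boat path, of the paths computed.

How do the two transition states compare, then? For that we look at the bonds themselves. By bond order is meant the Wiberg bond order in the IAO basis, by charge the IAO charge, at B3LYP-D3(BJ)/def2-SVP. One figure for each saddle point comes next: the synchronicity at the chair transition state, 0.71, is larger than that at the boat transition state, 0.61. For the two bonds that are made and broken, take each shape in turn: at the chair transition state, C3-C2 is less advanced than O5-C1, and O5-C1 is further along than C3-C2 at the boat transition state. As to the place of the saddle point along each path, the transition state is central in both paths. The two paths are about the same in the mean share of their change in bond order that the two forming and breaking bonds have made, the charge on C3, the charge on O5, the charge on C1 and the charge on C2, all at the transition state.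

Beyond the saddle points lie the two aldehydes, where the reaction energy in electronic energy between the separate, relaxed molecules of the two sides at ωB97M-V/def2-TZVP//B3LYP-D3(BJ)/def2-SVP in the gas phase on the chair path, -17.9 kcal/mol, is lower than that on the boat path, -16.8 kcal/mol. Enantiomers are equal in energy, so that gap can only come from the conformers computed. A second pair of barriers completes the comparison: the barrier in electronic energy above the reactant at its lowest located minimum at B3LYP-D3(BJ)/def2-SVP in the gas phase on the boat path, 30.5 kcal/mol, is higher than that on the chair path, 26.3 kcal/mol.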